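`CN(C)[C:5]([O:9][C@@H:6](C(=O)C(F)(F)F)[CH:3]=[CH2:1])=[CH2:8]`

On seeing the structures, the forecaster thought of the dimethylamino group on C5 as the decisive feature. The step in question, as drawn, is `CN(C)[C:5]([O:9][C@@H:6](C(=O)C(F)(F)F)[CH:3]=[CH2:1])=[CH2:8]>>CN(C)[C:5](=[O:9])[CH2:8][CH2:1]/[CH:3]=[CH:6]/C(=O)C(F)(F)F`. As drawn, from left to right, this step is a Claisen-type [3,3]-sigmatropic rearrangement of an allyl vinyl or allyl aryl ether, sulfide or amine.

What can be read off the drawing comes before anything else. C5 carries the dimethylamino group, is double-bonded to C8 and is single-bonded to O9. O9 is bound to C6, which also bears the trifluoroacetyl group and is joined to C3, whose double bond runs to C1. C8-C1 forms and O9-C6 breaks. C5-O9 rises to a double bond, C6-C3 rises to a double bond, and C8-C5 and C3-C1 each drop to a single bond.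

The forecaster reasoned that the dimethylamino group would push electron density into C8 and ready C5 to become a carbonyl. It reasoned that the transition state would be polarized, with partial positive charge on the allyl unit and partial negative charge on the oxygen. The forecaster judged that bond breaking would be advanced relative to bond making. The trifluoroacetyl group on C6 should oppose positive character there. The forecaster expected that group to tighten the transition state a little and to lift the barrier slightly. It reasoned that the new amide carbonyl and the new double bond conjugated with the ketone would put the product far below the reactant. With that driving force the transition state should come early. The forecaster concluded with one figure for the barrier and one distance for each of the bonds C8-C1 and O9-C6.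

What has to be known, then, and in what order? The shape of the path comes to mind at once. The calculation finds the reacting atoms in a chair-shaped ring of six atoms at the saddle point, and the path runs in one stage.

Where do the two ends of the new bond stand? The product has C8-C1 at 1.55 Å at the product end of the path, and the saddle point has C8-C1 at 2.58 Å at the transition state. The forecast of 2.30 Å for C8-C1 came out 0.28 Å too short.

And the bond that has to go? It starts from O9-C6 at 1.43 Å at the reactant end of the path, and the optimised saddle point has O9-C6 at 1.85 Å at the transition state. The forecast of 2.02 Å for O9-C6 came out 0.17 Å too long.

Distances are one thing, so how much bonding do they carry? By bond order is meant the Wiberg bond order in the IAO basis, by charge the IAO charge, at B3LYP-D3(BJ)/def2-SVP. The two bonds in question have a bond order of 0.22 for C8-C1 at the transition state and a bond order of 0.48 for O9-C6. Two further ring bonds carry a bond order of 1.24 for C5-O9 and a bond order of 1.26 for C6-C3. The remaining two carry a bond order of 1.47 for C8-C5 and a bond order of 1.66 for C3-C1.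

How far along is each change? C8-C1 has covered 23% of the way to its product bond order, and O9-C6 has covered 48% of the way to its product bond order. The two forming and breaking bonds have made 35% of their change in bond order on average, with a synchronicity of 0.65 at the transition state for the pair. The blind forecast that the transition state would be early holds: the transition state is early.

Energies remain, and a convention has to be fixed before any of them counts: unless the sentence names something else, read every energy as free energy (harmonic, 1 atm) at B3LYP-D3(BJ)/def2-TZVP on geometries from B3LYP-D3(BJ)/def2-SVP in the gas phase and every barrier as measured from the reactant at its lowest located minimum. What does the whole step come to? The calculation puts it at a reaction energy of -45.1 kcal/mol at B3LYP-D3(BJ)/def2-TZVP//B3LYP-D3(BJ)/def2-SVP in the gas phase, in free energy (harmonic, 1 atm), between the reactant and the product, each at its lowest located minimum.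

Does the surrounding medium move the barrier? At B3LYP-D3(BJ)/def2-SVP, in electronic energy, the SMD (solvation model based on density) continuum model of acetonitrile in place of the gas phase moves the barrier, counted from the reactant at its lowest located minimum, by 0.3 kcal/mol: the two values count as about the same. For the other medium, at B3LYP-D3(BJ)/def2-SVP, in electronic energy, the SMD (solvation model based on density) continuum model of toluene in place of the gas phase moves the barrier, counted from the reactant at its lowest located minimum, by 0.4 kcal/mol: the two values count as about the same.

How high is the climb in free energy, and how much hangs on the functional and basis set? Keeping the structures of the saddle point and of the minima on both sides as B3LYP-D3(BJ)/def2-SVP gave them, the barrier in free energy (harmonic, 1 atm) above the reactant at its lowest located minimum in the gas phase is 13.4 kcal/mol at B3LYP-D3(BJ)/def2-SVP, 16.0 kcal/mol at PBE0-D3(BJ)/def2-SVP, 13.3 kcal/mol at PBE0-D3(BJ)/def2-TZVP, 18.1 kcal/mol at ωB97M-V/def2-TZVP and 10.4 kcal/mol at B3LYP-D3(BJ)/def2-TZVP. The blind forecast of 25.0 kcal/mol for the barrier in free energy (harmonic, 1 atm) above the reactant at its lowest located minimum at B3LYP-D3(BJ)/def2-TZVP//B3LYP-D3(BJ)/def2-SVP in the gas phase came out 14.6 kcal/mol too high.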